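`COCC[N+:2]([B-:7](F)(F)[CH2:1][CH:6]=[CH2:9])=[CH2:4]>>COCC[N:2]([B:7](F)F)[CH2:4][CH2:9][CH:6]=[CH2:1]`

`F[B-:7](F)([CH2:1][CH:6]=[CH2:9])[N+:2](Cc1ccco1)=[CH2:4]>>F[B:7](F)[N:2](Cc1ccco1)[CH2:4][CH2:9][CH:6]=[CH2:1]`

Read from left to right, both reactions drawn here are of one class: each is a transfer of the allyl group from boron to the imine carbon within the adduct of an allylborane with an imine, over a ring of six, giving an aminoborane.

Both reactions share one core. N2 carries a positive formal charge and B7 a negative one; N2 is double-bonded to the methylene carbon C4 and singly bonded to B7. B7 bears two fluorines and the allyl chain, whose methylene carbon C1 is joined to C6, and C6 is double-bonded to the terminal carbon C9. In each reaction C9-C4 forms and C1-B7 breaks. C6-C1 rises to a double bond, while C9-C6 and N2-C4 each drop to a single bond. The atoms C1, C6, C9, C4, N2 and B7 make up the ring of six. The third substituent on N2 is a methylene carbon outside that ring, and the one changed group stands on this carbon: a methoxymethyl group in the methoxymethyl member; in the 2-furyl member, a furan ring, five-membered with one oxygen, bound through the carbon next to that oxygen. C4 gains a bond and B7 loses one; N2 lies between them, and the methylene carbon separates the changed group from N2. Each product is a neutral aminoborane: N2 holds B7 with its two fluorines, the methylene carbon with the changed group, and a four-carbon chain running C4, C9, C6, C1.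

The kind of energy and the medium stay the same throughout: electronic energy, in the gas phase; gaps of 1.0 kcal/mol or less are left uncalled; both levels use one set of geometries, optimised at B3LYP-D3(BJ)/def2-SVP; for either member a barrier is the height above the reactant at its lowest located minimum. Each member's transition state is a boat; the chair paths are not compared here.

At M06-2X/def2-TZVP one finds a barrier of 14.4 kcal/mol for the methoxymethyl member and of 13.1 kcal/mol for the 2-furyl member; between the two lies a gap of 1.3 kcal/mol, the 2-furyl member being the lower.

For the methoxymethyl member the barrier at ωB97M-V/def2-TZVP is 16.0 kcal/mol, for the 2-furyl member it is 14.4 kcal/mol: the 2-furyl member has the lower barrier, by 1.6 kcal/mol.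

The methoxymethyl member's barrier moves by +1.6 kcal/mol from M06-2X/def2-TZVP to ωB97M-V/def2-TZVP, the 2-furyl member's by +1.3 kcal/mol; the gap between the two, counted as the 2-furyl member's barrier less the methoxymethyl member's, changes from -1.3 kcal/mol to -1.6 kcal/mol, by 0.3 kcal/mol.

Taking the counted pairs of the class together, 101 pairs of 97 reactions, by size, the median move is 0.9 kcal/mol for a barrier and 0.2 kcal/mol for a gap, and eight gaps of ten move by 0.4 kcal/mol or less; of the 78 pairs whose gap is called at M06-2X/def2-TZVP, the order at ωB97M-V/def2-TZVP is the same in 76, the reverse in none and too close to call in 2; this pair is one of those counted.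

With a further pair of the class in view, the gap at ωB97M-V/def2-TZVP is usually found within 0.4 kcal/mol of the gap at M06-2X/def2-TZVP; against a gap's 0.2 kcal/mol, a barrier's own median move is 0.9 kcal/mol: twice as much or more; none of these numbers says how accurate either level is.

This pair's own move of the gap, 0.3 kcal/mol, lies within the 0.4 kcal/mol that covers eight cases of ten; and the order stands: the lower barrier is the 2-furyl member's at M06-2X/def2-TZVP and at ωB97M-V/def2-TZVP.

How often such an estimate holds was counted on some computed cases of the class; for further cases it may hold less often.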